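`C[Si:1](C)(C)[C@@H:9]1[CH:6]=[CH:8][CH:3]=[C:5]1C1CC1`

The bonds to watch are Si1-C9 and Si1-C6, and we write them up in the reaction as drawn: `C[Si:1](C)(C)[C@@H:9]1[CH:6]=[CH:8][CH:3]=[C:5]1C1CC1>>C[Si:1](C)(C)[C@H:6]1[CH:9]=[C:5](C2CC2)[CH:3]=[CH:8]1`. Let us read it slowly. Si1 carries three methyl groups and stands on C9 in the reactant and on C6 in the product. So Si1-C9 breaks and Si1-C6 forms, in the same step. The ring holds five carbons, C9, C6, C8, C3 and C5, and C5 bears the cyclopropyl group on both sides of the arrow. C6 and C9 are neighbours in that ring, so the silicon group moves by one ring position. The ring's double bonds move as well. C6-C8 drops to a single bond and C3-C5 drops to a single bond, while C9-C5 rises to a double bond and C8-C3 rises to a double bond.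

As drawn, from left to right, this step is a [1,5]-sigmatropic shift of a silyl group around a cyclopentadiene ring.

Now we have questions for the board. How high is the barrier for this shift? What do we mean by that one number, given that a saddle point can be quoted in several ways? How far does the figure move when the geometries stay as they are and only the method for the energy changes? And where does the step end, relative to where it began?

We fix the terms now: what follows is electronic energy at ωB97M-V/def2-TZVP on geometries from B3LYP-D3(BJ)/def2-SVP in the gas phase wherever nothing else is named, with each barrier counted from the reactant at its lowest located minimum. On those terms the calculation gives this saddle point a 14.5 kcal/mol barrier in electronic energy above the reactant at its lowest located minimum at ωB97M-V/def2-TZVP//B3LYP-D3(BJ)/def2-SVP in the gas phase.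

Let us keep the structures untouched and line up the other methods. With the saddle point and the minima on both sides kept as optimised at B3LYP-D3(BJ)/def2-SVP, the barrier in electronic energy above the reactant at its lowest located minimum in the gas phase comes to 15.8 kcal/mol at B3LYP-D3(BJ)/def2-SVP, 13.7 kcal/mol at M06-2X/6-31G(d), 13.7 kcal/mol at M06-2X/def2-TZVP and 14.5 kcal/mol at ωB97M-V/def2-TZVP. Two of these can also be read as shifts from the method that supplied the structures. Going from B3LYP-D3(BJ)/def2-SVP to M06-2X/6-31G(d)//B3LYP-D3(BJ)/def2-SVP, in electronic energy in the gas phase, lowers the barrier, counted from the reactant at its lowest located minimum, by 2.1 kcal/mol. Going from B3LYP-D3(BJ)/def2-SVP to M06-2X/def2-TZVP//B3LYP-D3(BJ)/def2-SVP, in electronic energy in the gas phase, lowers the barrier, counted from the reactant at its lowest located minimum, by 2.1 kcal/mol.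

That leaves the other end of the path, where the silicon group stands on C6. The calculation finds a reaction energy of -0.2 kcal/mol in electronic energy between the minima at the two ends of the path at B3LYP-D3(BJ)/def2-SVP in the gas phase. The step has a reaction energy of -0.5 kcal/mol in electronic energy between the minima at the two ends of the path at ωB97M-V/def2-TZVP//B3LYP-D3(BJ)/def2-SVP in the gas phase.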